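`FC(F)(F)c1cccc(C[C:8]#[CH:6])c1.C1CO[BH:9]O1`

Two bonds have to be made and one broken: C6-B9 forms, C8-H9 forms, and B9-H9 breaks, in the reaction `FC(F)(F)c1cccc(C[C:8]#[CH:6])c1.C1CO[BH:9]O1>>FC(F)(F)c1cccc(C/[CH:8]=[CH:6]/[B:9]2OCCO2)c1`. A sceptic reads the labels before anything else, so here they are, atom by atom. C6 is the terminal carbon of the alkyne and still carries its own hydrogen. C8 is the inner alkyne carbon, joined to a methylene group, and that methylene group stands on a benzene ring with a trifluoromethyl group in the meta position. The boron partner is a ring of five atoms: one boron, two oxygens, two carbons. B9 is that boron, and it carries H9, the one atom that has to change partner. Besides H9, B9 holds only the two ring oxygens. Between C6 and C8 the left side of the drawing has a triple bond, the right side a double bond. Read the right side once more: boron lands on the terminal carbon C6, hydrogen on the inner carbon C8. No bond to the ring oxygens or to the trifluoromethyl group is drawn as changing.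

The step drawn here, read from left to right, is a hydroboration of an alkyne by a free monomeric borane, boron and hydrogen adding to one side over four centres.

The drawing stops at the two ends of the path; for the way between, the terms of the calculation have to be on the table. The setting, unless another is named: electronic energy, B3LYP-D3(BJ)/def2-SVP, the gas phase, with a barrier measured from the complex of the two partners. Bond orders are Wiberg bond orders in the IAO basis.

Take C6, C8, B9 and H9: where do they stand? 1% into the stretch of the path in which the bonds change, the electronic energy at B3LYP-D3(BJ)/def2-SVP in the gas phase stands at 20.0 kcal/mol above the complex of the two partners; C6-B9 is 2.33 Å long (bond order 0.14), C8-H9 is 2.36 Å long (0.00), B9-H9 is 1.20 Å long (0.93). H9 is the atom to keep an eye on, and C8 is where it has to arrive.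

Where does the transition state lie? The transition state is reached at 43% of the stretch of the path in which the bonds change. How high does the path stand there? The saddle point carries a 40.0 kcal/mol barrier in electronic energy above the complex of the two partners at B3LYP-D3(BJ)/def2-SVP in the gas phase. Beside it stands a 39.2 kcal/mol barrier in electronic energy above the complex of the two partners at ωB97M-V/def2-TZVP//B3LYP-D3(BJ)/def2-SVP in the gas phase. And how far have the bond changes come at that saddle point? Judged by how far the bond changes have come at the transition state, 34% on average (under 40% early, over 60% late), the transition state is early; the per cent of the stretch says where it lies on the way, which is another measure. The path runs in one stage.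

Now H9, which has to pass from B9 to C8: how far has it got? 73% into the stretch of the path in which the bonds change, the electronic energy at B3LYP-D3(BJ)/def2-SVP in the gas phase stands at 10.6 kcal/mol above the complex of the two partners; C6-B9 is 1.54 Å long (bond order 0.90), C8-H9 is 1.14 Å long (0.76), B9-H9 is 1.64 Å long (0.14). The path goes on beyond the point at 73% of that stretch: the energy there is still 54.4 kcal/mol above the minimum at the product end of the path. For the whole step the calculation gives a -43.8 kcal/mol reaction energy in electronic energy between the minima at the two ends of the path at B3LYP-D3(BJ)/def2-SVP in the gas phase.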